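A: The bonds to make and break: in `C[C:4](C)=[CH:5][CH2:3][O:7][S@:8](=O)c1cccc(F)c1>>C[C:4](C)([CH:5]=[CH2:3])[S:8](=O)(c1cccc(F)c1)=[O:7]`, C4-S8 forms and C3-O7 breaks. The step drawn here, read from left to right, is a [2,3] rearrangement of an allyl sulfinate to an allyl sulfone.

B: Walk me along the chain. Which atoms take part?

A: Start at S8, which carries the fluorophenyl ring, a further oxygen and O7. O7 is bonded to the methylene carbon C3. C3 is bonded to C5, and C5 is double-bonded to C4, the carbon with two methyl groups.

B: And on the right-hand side?

A: C4 holds S8, both methyl groups and C5. C5-C3 rises to a double bond, C4-C5 drops to a single bond, and O7-S8 rises to a double bond. S8 then carries two oxygens, the ring and C4.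

B: So O7 stays on S8, and the allyl chain moves its point of attachment from C3 at O7 to C4 at S8. What shape do the reacting atoms take at the saddle point?

A: C3, C5, C4, S8 and O7 form a ring of five atoms.

B: What is open, then? How high is that saddle point above the reactant? How much does the height move when the same structures go to other methods? What does a surrounding medium do to it? And where does the step end, relative to its start?

A: Unless the sentence names something else, read every energy as electronic energy at ωB97M-V/def2-TZVP on geometries from B3LYP-D3(BJ)/def2-SVP in the gas phase and every barrier as measured from the reactant at its lowest located minimum.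

B: Then the height.

A: The calculation gives a 35.8 kcal/mol barrier in electronic energy above the reactant at its lowest located minimum at ωB97M-V/def2-TZVP//B3LYP-D3(BJ)/def2-SVP in the gas phase for this saddle point.

B: Same structures, other methods: what comes out?

A: With the saddle point and the minima on both sides kept as optimised at B3LYP-D3(BJ)/def2-SVP, the barrier in electronic energy above the reactant at its lowest located minimum in the gas phase comes to 35.7 kcal/mol at B3LYP-D3(BJ)/def2-SVP, 32.8 kcal/mol at B3LYP/6-31G(d), 37.0 kcal/mol at PBE0-D3(BJ)/def2-SVP and 35.8 kcal/mol at ωB97M-V/def2-TZVP.

B: Take the method that produced the geometries as the yardstick. What are the shifts?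

A: With B3LYP-D3(BJ)/def2-SVP as the reference, B3LYP/6-31G(d)//B3LYP-D3(BJ)/def2-SVP gives a barrier, counted from the reactant at its lowest located minimum, that is 2.9 kcal/mol lower, in electronic energy in the gas phase. With B3LYP-D3(BJ)/def2-SVP as the reference, PBE0-D3(BJ)/def2-SVP//B3LYP-D3(BJ)/def2-SVP gives a barrier, counted from the reactant at its lowest located minimum, that is 1.3 kcal/mol higher, in electronic energy in the gas phase.

B: Now the medium. The structures stay, and a continuum surrounds them. How does the barrier respond in each of the two solvents, with each of the two continuum models?

A: Take one solvent with both models. Going from the gas phase to a conductor-like polarizable continuum model of acetonitrile at B3LYP-D3(BJ)/def2-SVP, in electronic energy, lowers the barrier, counted from the reactant at its lowest located minimum, by 4.8 kcal/mol. Going from the gas phase to the SMD (solvation model based on density) continuum model of acetonitrile at B3LYP-D3(BJ)/def2-SVP, in electronic energy, lowers the barrier, counted from the reactant at its lowest located minimum, by 4.0 kcal/mol.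

B: And the other solvent?

A: Going from the gas phase to a conductor-like polarizable continuum model of toluene at B3LYP-D3(BJ)/def2-SVP, in electronic energy, lowers the barrier, counted from the reactant at its lowest located minimum, by 2.5 kcal/mol. Going from the gas phase to the SMD (solvation model based on density) continuum model of toluene at B3LYP-D3(BJ)/def2-SVP, in electronic energy, lowers the barrier, counted from the reactant at its lowest located minimum, by 1.9 kcal/mol.

B: That leaves the other end of the path. Where does the step lead?

A: The step carries a 1.8 kcal/mol reaction energy in electronic energy between the minima at the two ends of the path at B3LYP-D3(BJ)/def2-SVP in the gas phase. The same step carries a -11.2 kcal/mol reaction energy in electronic energy between the minima at the two ends of the path at ωB97M-V/def2-TZVP//B3LYP-D3(BJ)/def2-SVP in the gas phase.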